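`Fc1cccc(/[CH:3]=[CH:6]/[O:5][CH2:8][CH:9]=[CH2:1])c1`

I start with the ring. Six atoms carry every change: C3, C6, O5, C8, C9, C1. In the reactant `Fc1cccc(/[CH:3]=[CH:6]/[O:5][CH2:8][CH:9]=[CH2:1])c1` they stand in one chain, C3 to C6 to O5 to C8 to C9 to C1. The two chain ends are C3 and C1.

Now I read the product, `Fc1cccc([C@H:3]([CH2:1][CH:9]=[CH2:8])[CH:6]=[O:5])c1`. C3-C1 is a new bond. O5-C8 is lost. That is one bond formed and one bond broken. The remaining four bonds of the chain change their order. C6-O5 rises to a double bond, and there is the aldehyde. C8-C9 rises to a double bond, and there is the new vinyl end. C3-C6 drops to a single bond. C9-C1 drops to a single bond. The fluorophenyl group stays on C3 throughout, and C3 ends as a stereocentre.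

At the saddle point the reacting atoms form a ring of six atoms, a chair. The geometry was found at B3LYP-D3(BJ)/def2-SVP in the gas phase. The two minima, reactant and product, were optimised at the same level. The other two levels are single points on those structures.

What do I want to know? How high is the barrier at the level of the geometry? What does each of the other two levels do to it? I fix the convention before any energy: energies are given in electronic energy at B3LYP-D3(BJ)/def2-SVP in the gas phase, unless something else is named, and a barrier is counted from the reactant at its lowest located minimum.

Shifts come before totals. I begin with one of the two single-point levels: in electronic energy in the gas phase, the change from B3LYP-D3(BJ)/def2-SVP to M06-2X/6-31G(d)//B3LYP-D3(BJ)/def2-SVP raises the barrier, counted from the reactant at its lowest located minimum, by 5.6 kcal/mol. Then the other one: in electronic energy in the gas phase, the change from B3LYP-D3(BJ)/def2-SVP to PBE0-D3(BJ)/def2-SVP//B3LYP-D3(BJ)/def2-SVP raises the barrier, counted from the reactant at its lowest located minimum, by 3.0 kcal/mol.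

Now the barriers themselves, in that order of levels. The calculation finds that on the geometries optimised at B3LYP-D3(BJ)/def2-SVP, the saddle point's and those of the minima on both sides, the barrier in electronic energy above the reactant at its lowest located minimum in the gas phase comes to 26.9 kcal/mol at B3LYP-D3(BJ)/def2-SVP, 32.5 kcal/mol at M06-2X/6-31G(d) and 29.9 kcal/mol at PBE0-D3(BJ)/def2-SVP.

The reaction energies get their own look. I begin with a -12.9 kcal/mol reaction energy in electronic energy between the separate, relaxed molecules of the two sides at B3LYP-D3(BJ)/def2-SVP in the gas phase. Next comes a -13.5 kcal/mol reaction energy in electronic energy between the separate, relaxed molecules of the two sides at M06-2X/6-31G(d)//B3LYP-D3(BJ)/def2-SVP in the gas phase. The third value is a -14.0 kcal/mol reaction energy in electronic energy between the separate, relaxed molecules of the two sides at PBE0-D3(BJ)/def2-SVP//B3LYP-D3(BJ)/def2-SVP in the gas phase.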